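`c1cncc(/[CH:9]=[CH:5]/[CH2:2][SiH3:7])c1`

On the drawing two bonds have to change: Si7-C9 forms and Si7-C2 breaks, in `c1cncc(/[CH:9]=[CH:5]/[CH2:2][SiH3:7])c1>>c1cncc([C@@H:9]([SiH3:7])[CH:5]=[CH2:2])c1`. Read it atom by atom. On the left, the silicon atom Si7, with its three hydrogens, sits on the methylene carbon C2. C2 is joined to C5, and C5 carries a double bond to C9, which holds the six-membered ring with its one nitrogen. On the right, Si7 sits on C9, and C9 carries four different groups: the ring, the silyl group, C5 and a hydrogen. C2, C5 and C9 make a chain of three carbons, with Si7 on one end of it on the left and on the other end on the right. Alongside the two drawn changes at silicon, C2-C5 rises to a double bond and C5-C9 drops to a single bond, so C2 is a terminal methylene on the right. The ring is drawn alike on both sides, and I leave it aside. C9 keeps its hydrogen and its ring on both sides, and C5 keeps its hydrogen.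

The step drawn here, read from left to right, is a 1,3-silyl shift of an allylsilane.

What follows is electronic energy at B3LYP-D3(BJ)/def2-SVP in the gas phase, with each barrier counted from the minimum at the reactant end of the path, wherever nothing else is named. Charges are IAO charges and bond orders are Wiberg bond orders in the IAO basis.

Si7 is the atom that travels, so the things to watch are its distances to the two carbons C2 and C9. The point at 1% of the stretch of the path in which the bonds change has an electronic energy at B3LYP-D3(BJ)/def2-SVP in the gas phase of 19.0 kcal/mol above the minimum at the reactant end of the path, with 2.78 Å for Si7-C9 (bond order 0.04), 1.94 Å for Si7-C2 (0.83).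

Where does the transition state lie on this walk from C2 to C9? 53% of the stretch of the path in which the bonds change lies before the transition state. How far have Si7-C9 and Si7-C2 moved in bond order at that top? The two forming and breaking bonds have made 53% of their change in bond order at the transition state, on average: by that measure (under 40% early, over 60% late) it is central; where it lies on the way, in per cent of the stretch, is another measure. How high is that top? The climb comes out as a barrier of 47.9 kcal/mol above the minimum at the reactant end of the path, in electronic energy at B3LYP-D3(BJ)/def2-SVP in the gas phase. Beside it stands a barrier of 47.2 kcal/mol above the minimum at the reactant end of the path, in electronic energy at ωB97M-V/def2-TZVP//B3LYP-D3(BJ)/def2-SVP in the gas phase.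

Which of Si7-C2 and Si7-C9 has come further at that point? Si7-C2 is further along than Si7-C9 at the transition state. Do the two change together, or one after the other? Along the path Si7-C2 changes before Si7-C9. At what place on the path does each reach the midpoint of its change? Si7-C2 has made half of its change by 35% of the stretch of the path in which the bonds change, and Si7-C9 has made half of its change by 66% of that stretch. The path runs in one stage.

Then look again at Si7, with C9 and C2. The point at 99% of the stretch of the path in which the bonds change has an electronic energy at B3LYP-D3(BJ)/def2-SVP in the gas phase of 22.1 kcal/mol above the minimum at the reactant end of the path, with 1.97 Å for Si7-C9 (bond order 0.78), 2.82 Å for Si7-C2 (0.04). The path goes on beyond the point at 99% of that stretch: the energy there is still 15.6 kcal/mol above the minimum at the product end of the path. The calculation gives a 6.5 kcal/mol reaction energy between the minima at the two ends of the path, in electronic energy at B3LYP-D3(BJ)/def2-SVP in the gas phase.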